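`CC/[N:4]=[C:8](\C)[CH-:5][N+:9]#[C:1]c1cccc(C#N)c1`

C1-N4 is the bond to be made, and no bond is to be broken outright, in the reaction as drawn: `CC/[N:4]=[C:8](\C)[CH-:5][N+:9]#[C:1]c1cccc(C#N)c1>>CC[n:4]1[c:8](C)[cH:5][n:9][c:1]1-c1cccc(C#N)c1`. The step drawn here, read from left to right, is a ring closure of a C-imidoyl nitrile ylide to an imidazole. The reactant holds a chain of five atoms, running N4, C8, C5, N9, C1. N4 bears an ethyl group and is joined by a double bond to C8, which bears a methyl group. C5 bears one hydrogen and the formal negative charge, and single bonds join it to C8 and to N9. N9 bears the formal positive charge and is joined by a triple bond to C1. C1 bears a phenyl ring, and the cyano group on that ring stands meta to the ring carbon attached to C1. The reactant is neutral overall, its two formal charges standing on the bonded pair C5 and N9. The product is an imidazole with a five-membered ring that contains two nitrogen atoms. The new C1-N4 bond joins the two ends of the chain and closes this ring, placing C1 between the two nitrogens. In a Kekulé drawing of the product, C8-N4 drops to a single bond, C5-C8 rises to a double bond, and C1-N9 is a double bond in place of the triple bond. The product carries no formal charges. N4 is bonded to C1, C8 and the ethyl group, whereas N9 has two ring neighbours and bears no substituent. The two levels differ in how the energy is computed, not in the structures: the geometries are those of B3LYP-D3(BJ)/def2-SVP; the comparison is of electronic energies in the gas phase; by reaction energy is meant the difference between the reactant and the product, each at its lowest located minimum. At B3LYP-D3(BJ)/def2-SVP this step's reaction energy is -61.4 kcal/mol; at ωB97M-V/def2-TZVP it is -67.5 kcal/mol; the shift is -6.1 kcal/mol. In this class, with 77 steps counted, the median shift is -7.2 kcal/mol, with eight of ten between -8.3 kcal/mol and -6.1 kcal/mol; this step is not among those counted; it lies at the upper end of that span. For a further step in this class, take 7.2 kcal/mol off the value at B3LYP-D3(BJ)/def2-SVP, and the result estimates that step's reaction energy at ωB97M-V/def2-TZVP, allowing 1.1 kcal/mol, that span's farthest reach from its median; what the margin covers is the shift's spread among the counted steps, not the error of either level. For this step the rule yields -61.4 kcal/mol less 7.2 kcal/mol, that is -68.6 kcal/mol; the calculation at ωB97M-V/def2-TZVP has -67.5 kcal/mol, a gap of 1.1 kcal/mol, inside the margin; if the 7.2 kcal/mol is left out, the gap comes to 6.1 kcal/mol.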